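Which bonds have to be made and broken in `C[N+:8](C)([CH2:6][CH3:9])[CH-:2][c:7]1cccc(C#N)c1>>[CH2:9]=[CH2:6].C[N:8](C)[CH2:2][c:7]1cccc(C#N)c1`, and what stands on each side?

H9-C2 has to be made, while H9-C9 and C6-N8 have to be broken. The step drawn here, read from left to right, is an alpha',beta elimination of a free ammonium ylide over five centres, the ylide carbon taking the beta hydrogen, giving an alkene and a tertiary amine.

The left side holds one molecule, `[CH3:9][CH2:6][N+:8](C)(C)[CH-:2][c:7]1cccc(C#N)c1`, an ammonium ylide. Its N8 carries a formal positive charge and its C2 a formal negative charge, and these two atoms are directly bonded. N8 also bears two methyl groups and an ethyl group. In that ethyl group C6 is the methylene end, bonded to N8, and C9 is the methyl end, with H9 among its three hydrogens. C2 bears one hydrogen of its own and an aromatic ring, joined through C7. That ring has a cyano group in the meta position relative to C7.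

The right side holds two neutral molecules. One is ethene, `[CH2:9]=[CH2:6]`, made from C6 and C9, and C9-C6 rises to a double bond. The other is `C[N:8](C)[CH2:2][c:7]1cccc(C#N)c1`, a tertiary amine with N8 as its uncharged nitrogen. Its C2 is now a methylene carbon, and H9 is one of its two hydrogens. Neither product carries a formal charge.

Throughout this class one molecule becomes two; the geometries, the harmonic frequencies and the energies all come from one level, B3LYP-D3(BJ)/def2-SVP in the gas phase; for both reaction energies the reactant side's energy is taken off the product side's: a difference between the separate, relaxed molecules of the two sides. The electronic reaction energy of this step, -23.1 kcal/mol, becomes -26.6 kcal/mol with zero-point energy: the correction amounts to -3.5 kcal/mol. Zero-point energy is what vibrations hold even at absolute zero; two molecules made from one have fewer vibrations together than the one had. Taking every class together, over 8,144 computed steps in which one molecule becomes two, none larger than 24 non-hydrogen atoms, the correction has a median of -3.8 kcal/mol, and four in five lie between -5.0 kcal/mol and -2.4 kcal/mol; so a step of no known class is estimated by its electronic reaction energy less 3.8 kcal/mol, with 1.4 kcal/mol as the margin. Counting this class alone, 34 steps give a median correction of -3.4 kcal/mol, four in five between -3.7 kcal/mol and -3.0 kcal/mol; this step's own correction lies inside that range. For a further step of the class: take 3.4 kcal/mol off its electronic reaction energy to obtain the one with zero-point energy; margin 0.4 kcal/mol, as far as that range reaches from the median; what the margin covers is the correction's spread, not the error of a reaction energy. On this step, by the count of molecules alone, -23.1 kcal/mol less 3.8 kcal/mol gives -26.9 kcal/mol, 0.3 kcal/mol from the computed -26.6 kcal/mol: inside the count's margin of 1.4 kcal/mol. Worked with the class's median, -23.1 kcal/mol less 3.4 kcal/mol comes to -26.5 kcal/mol, 0.1 kcal/mol from the computed -26.6 kcal/mol, inside the class's margin of 0.4 kcal/mol; of the two the class's rule lands nearer.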